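The forecaster saw the two structures, the bonds that change, the level, the medium and what was asked. It saw no number of the calculation. So I start with the molecules, as it did. Two of them meet here. Partner A is `CO[CH:2]=[C:9]=O`, which bears C2 and C9, and partner B is `COC(=O)OC[CH:1]=[O:4]`, which bears C1 and O4.

I read partner A first. It is a ketene with a methoxy group on C2. C9 is the central carbon of its cumulated system. Now partner B. It is an aldehyde, and C1 carries a methylene group that bears the carbonate group. The product as drawn holds a four-membered ring. Two bonds form: C2-C1 and C9-O4. C2-C9 drops to a single bond, and C1-O4 drops to a single bond. That much anyone can read off the drawing.

Now the forecaster's reasoning, step by step. The forecaster pictured O4 as the nucleophilic end. It reasoned that O4 would attack C9, the electrophilic heart of the ketene. It expected C2 to close onto C1. The methoxy group on C2 should make C2 a better partner for C1, but it should also make C9 less electrophilic. The forecaster thought that the carbonate-bearing methylene would make C1 more electrophilic. The forecaster judged that the barrier should sit somewhat below that of the unsubstituted pair. The forecaster argued that closing a four-membered ring would still demand distortion of both partners. At the transition state the forecaster expected the carbon-oxygen bond to be well into formation, and it expected the carbon-carbon bond to have barely started. From that mix the forecaster concluded that the transition state would be central.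

I turn to the calculation now, and I take the height of the step before its shape. I need one convention for all the energies. Energies are given in electronic energy with zero-point energy at B3LYP-D3(BJ)/def2-TZVP//B3LYP-D3(BJ)/def2-SVP in the gas phase, unless something else is named, and a barrier is counted from the separated molecules. Keeping the structures of the saddle point and of the minima on both sides as B3LYP-D3(BJ)/def2-SVP gave them, the barrier in electronic energy with zero-point energy above the separated molecules in the gas phase is 9.5 kcal/mol at B3LYP-D3(BJ)/def2-SVP, 16.2 kcal/mol at M06-2X/6-311+G(d,p), 12.8 kcal/mol at M06-2X/6-31G(d), 11.0 kcal/mol at PBE0-D3(BJ)/def2-TZVP and 12.9 kcal/mol at B3LYP-D3(BJ)/def2-TZVP. The blind forecast of 29.0 kcal/mol for the barrier in electronic energy with zero-point energy above the separated molecules at B3LYP-D3(BJ)/def2-TZVP//B3LYP-D3(BJ)/def2-SVP in the gas phase came out 16.1 kcal/mol too high.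

Next I look at the whole step, from one end to the other. The calculation has a reaction energy in electronic energy with zero-point energy between the separate, relaxed molecules of the two sides at B3LYP-D3(BJ)/def2-TZVP//B3LYP-D3(BJ)/def2-SVP in the gas phase that comes to -32.1 kcal/mol.

What does the climb cost each molecule? The electronic distortion energy of partner B at B3LYP-D3(BJ)/def2-SVP in the gas phase, 7.2 kcal/mol, is smaller than that of partner A, 14.2 kcal/mol. Against those two costs stands an electronic interaction energy of -14.1 kcal/mol between the two distorted partners at the transition state at B3LYP-D3(BJ)/def2-SVP in the gas phase.

Now the orbitals. Two pairings are possible, and I compare them. The gap from the HOMO of partner A to the LUMO of partner B at B3LYP-D3(BJ)/def2-SVP, 4.7 eV, is smaller than the gap from the HOMO of partner B to the LUMO of partner A at B3LYP-D3(BJ)/def2-SVP, 5.6 eV. Does charge move between the partners? I fix the terms before I answer. Charges are IAO charges and bond orders are Wiberg bond orders in the IAO basis, at B3LYP-D3(BJ)/def2-SVP. Partner A has given up 0.09 e of charge at the transition state, and partner B has taken up 0.09 e of charge at the transition state.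

On to the geometry, one new bond at a time. I begin with the carbon-carbon bond. The optimised saddle point has C2-C1 measuring 2.31 Å at the transition state. The forecast of 2.25 Å for C2-C1 came out 0.06 Å too short, which counts as a hit.

Then the carbon-oxygen bond. The same structure has C9-O4 measuring 1.96 Å. The forecast of 1.85 Å for C9-O4 came out 0.11 Å too short, which counts as a hit.

I want the finished ring for scale. It has C2-C1 measuring 1.56 Å at the product end of the path and C9-O4 measuring 1.38 Å.

What moves at the saddle point? It has a single imaginary frequency of 332i cm-1. I split that motion between the two new bonds. C2-C1 makes up 27% of the stretching of the two forming bonds in the imaginary mode, and C9-O4 makes up 73% of the stretching of the two forming bonds in the imaginary mode. Along the path the bonds change in one stage.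

Last question: how far has everything come? The two new bonds show C2-C1 with a bond order of 0.25 at the transition state and C9-O4 with a bond order of 0.31. The two old bonds show C2-C9 with a bond order of 1.36 and C1-O4 with a bond order of 1.51. C2-C1 stands at 26% of its change in bond order, and C9-O4 stands at 30% of its change in bond order. C9-O4 and C2-C1 are about equally far along at the transition state. By bond order they are more evenly advanced than in the forecast, which had C9-O4 well into formation and C2-C1 barely started. On average the two forming bonds stand at 28% of their change in bond order at the transition state. The blind forecast that the transition state would be central does not hold: the transition state is early.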